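`Clc1ccc(C2([S@@H+:7][SiH2-:6])CC2)cc1`

When H7 leaves S7 for Si6, where between the two ends of the path does the transition state stand? The step under discussion is drawn as `Clc1ccc(C2([S@@H+:7][SiH2-:6])CC2)cc1>>Clc1ccc(C2([S:7][SiH3:6])CC2)cc1`. As drawn, from left to right, this step is a shift of a hydrogen from sulfur to silicon in the Lewis adduct of a silylene with a single thiol molecule, the second half of the insertion into the S-H bond, computed in the gas phase. On the left, S7 bears a formal positive charge and holds H7, Si6 and a ring carbon, while Si6 bears a formal negative charge and two further hydrogens. The substituent on sulfur is a cyclopropane ring, and its attached carbon also carries a para-chlorophenyl group. On the right, both formal charges are gone and Si6 holds three hydrogens. Two bond changes are drawn: Si6-H7 forms and S7-H7 breaks. Several questions open from this drawing. How stretched is the old bond and how tight is the new one at the transition state? Has one of them come further than the other? What becomes of the link between silicon and sulfur, and how high is the barrier?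

The ends of the path supply the yardsticks, with S7-H7 measuring 1.36 Å at the reactant end of the path and Si6-H7 measuring 1.49 Å at the product end of the path. The geometry between them has Si6-H7 at 1.67 Å and S7-H7 at 1.61 Å at the transition state. Bond orders are Wiberg bond orders in the IAO basis and charges are IAO charges, at B3LYP-D3(BJ)/def2-SVP. On that scale the same structure carries an Si6-H7 bond order of 0.52 at the transition state and an S7-H7 bond order of 0.45. The bond between silicon and sulfur is drawn single on both sides, and the calculation assigns it an Si6-S7 bond order of 0.74. Set against the two ends of the path, Si6-H7 has made 56% of its change in bond order, and S7-H7 has made 56% of its change in bond order. At the transition state, Si6-H7 and S7-H7 are about equally far along. This is a central transition state, and the path has a single stage.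

How do the computed charges on the two heavy atoms stand beside the formal charges of the drawing? The calculation places a charge of -0.08 e on Si6 at the reactant end of the path and a charge of 0.23 e on S7. These two atoms then carry a charge of 0.16 e on Si6 at the transition state and a charge of -0.01 e on S7.

What remains is the energy of the step. The setting, unless another is named: free energy (low modes after Grimme, 1 atm), B3LYP-D3(BJ)/def2-TZVP//B3LYP-D3(BJ)/def2-SVP, the gas phase, with a barrier measured from the minimum at the reactant end of the path. The calculation gives a 12.4 kcal/mol barrier in free energy (low modes after Grimme, 1 atm) above the minimum at the reactant end of the path at B3LYP-D3(BJ)/def2-TZVP//B3LYP-D3(BJ)/def2-SVP in the gas phase. Past the saddle point comes a reaction energy of -45.5 kcal/mol in free energy (low modes after Grimme, 1 atm) between the minima at the two ends of the path at B3LYP-D3(BJ)/def2-TZVP//B3LYP-D3(BJ)/def2-SVP in the gas phase.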